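The reacting carbon and oxygen carry their atom labels in the drawn reaction, `[H]/N=C(/C)N(C)[C:3](O)=[O:5].[H][H]>>[H]/N=C(/C)N(C)[CH:3](O)[OH:5]`; the reacting hydrogens, unlabelled there, are called Ha and Hb. In this step, as in every member of its class, a carbon-hydrogen bond forms, a hydrogen-oxygen bond forms, a hydrogen-hydrogen bond breaks and a carbon-oxygen double bond becomes a single bond; the members are steps that start from two molecules, all from a public data set and recomputed here. For the class it counts which bonds change and which of them share an atom, nothing else in the molecules; no member has more than 9 non-hydrogen atoms. By label, C3-Ha and O5-Hb are the two bonds to make, Hb-Ha is the bond to break, and C3-O5 drops to a single bond. One molecule is a carbamic acid, with C3 as its carboxyl carbon. As drawn, C3 bears the doubly bonded O5, a hydroxyl group and a nitrogen atom, and it carries no hydrogen. O5 is bonded to C3 alone. The nitrogen on C3 holds a methyl group and a carbon that bears a second methyl group and a double bond to a nitrogen with one hydrogen on it. The other molecule is dihydrogen, Hb bonded to Ha and to no other atom. C3, O5, Hb and Ha are the reacting atoms, and at the saddle point they form a ring of four atoms. New in the product is a carbon with two hydroxyl groups: C3 bears Ha, the nitrogen, the old hydroxyl group and O5, which carries Hb. B3LYP-D3(BJ)/def2-SVP for energies, geometries and harmonic frequencies alike, ideal gases at 298.15 K and 1 atm each; in this class two molecules meet at the saddle point, and barriers count from the separated molecules. To reach a free energy of activation the electronic barrier is corrected for zero-point energy, for thermal enthalpy and, through minus the temperature times its change, for entropy. The electronic barrier of this step, 67.8 kcal/mol, becomes 75.9 kcal/mol in free energy: the correction amounts to +8.1 kcal/mol. By itself the entropy term is +8.8 kcal/mol: two molecules that moved freely are one unit at the saddle point, and that motion is now vibration. The class is counted over 44 steps: their median correction is +8.9 kcal/mol, and four in five of them fall between +8.0 kcal/mol and +10.2 kcal/mol; the step told here lies inside that range. With 8.9 kcal/mol added, the electronic barrier met the barrier in free energy within 1.3 kcal/mol in at least four of five counted steps; the same serves for a further step of the class. The rule's answer for this step is 76.7 kcal/mol, the calculated barrier 75.9 kcal/mol; they part by 0.8 kcal/mol: inside the margin.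

How often such an estimate holds was counted on some computed cases of the class; for further cases it may hold less often.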